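`C[O:6][C:2](N)(N)[CH2:4][NH2:7]`

As drawn, C2 carries three heteroatoms and one carbon: the methoxy oxygen O6, two amino groups and the methylene carbon C4, and C4 in turn carries the primary amino nitrogen N7: `C[O:6][C:2](N)(N)[CH2:4][NH2:7]>>C[O:6][CH2:4][C:2](N)(N)[NH2:7]`. A carbon-nitrogen bond forms, a carbon-oxygen bond forms, a carbon-nitrogen bond breaks and a carbon-oxygen bond breaks: this step and the other members of its class, steps that start from one molecule, taken from two public data sets and computed anew, share this pattern of bonds. The class takes in which changing bonds share an atom and leaves out all else in a structure; in size the members go up to 9 non-hydrogen atoms. The starting molecule is a single open-chain compound with no formal charge on any atom. C2 bears no hydrogen, and C4 bears two. O6 links a methyl group to C2, and N7 bears two hydrogens. C2 and C4 are bonded to each other, so O6 and N7 stand on adjacent carbons. Four bonds change in this one step. The C2-O6 bond breaks, and the C4-N7 bond breaks. The C2-N7 bond forms, and the C4-O6 bond forms. At the saddle point the reacting atoms C2, C4, O6 and N7 form a ring of four atoms. In the product, `C[O:6][CH2:4][C:2](N)(N)[NH2:7]`, C2 now bears three amino groups, and the methylene carbon C4 bears the methoxy group. Both barriers count from the minimum at the reactant end of the path, at B3LYP-D3(BJ)/def2-SVP in the gas phase, with geometries and harmonic frequencies of that level; in this class one molecule passes through the saddle point. Vibrations keep half a quantum each even at absolute zero: the zero-point energy; its change on the way to the saddle point goes into the barrier. For this step the calculation gives 78.8 kcal/mol in electronic energy and 73.8 kcal/mol with zero-point energy: its correction is -5.0 kcal/mol. 104 steps counted for the class: a median correction of -4.0 kcal/mol, four in five between -4.6 kcal/mol and -2.8 kcal/mol; this step's correction lies under that range. With only the electronic barrier of a further step in hand: take off 4.0 kcal/mol, keep 1.2 kcal/mol as margin; at least four of five counted steps lay inside. Here: 78.8 kcal/mol less 4.0 kcal/mol leaves 74.8 kcal/mol, against 73.8 kcal/mol computed: 1.0 kcal/mol apart, inside the margin; the margin is the longer of that range's two sides from the median, so a step beyond the end nearer the median can still lie inside it.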